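Two bonds matter in `c1cccc2c1CN([C@H](C2)C([C:4]([O-:9])=O)=O)S(=O)(=O)/C=C/c1ccccc1.c1cc(F)ccc1[CH2:5][Br:2]>>O=S(=O)(N1Cc2c(cccc2)C[C@@H]1C([C:4](=O)[O:9][CH2:5]c1ccc(F)cc1)=O)/C=C/c1ccccc1.[Br-:2]`: O9-C5 forms and C5-Br2 breaks. The drawing shows an SN2 attack on an alkyl halide by a carboxylate.

Now the neighbours. O9 is the charged oxygen of the carboxylate, and C4 carries it. C4 also bears a doubly bonded oxygen and joins a ketone carbon. C5 is a methylene carbon. It carries Br2 and a benzene ring with fluorine para to it. The substrate also holds a six-membered ring with a sulfonyl group on its nitrogen. I note that and stay with the reacting atoms.

My questions are set. How long are the two bonds at the saddle point? How far has each one changed there? Which partner gives up charge? How large is the barrier?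

I take the new bond. The saddle point has O9-C5 measuring 2.03 Å at the transition state, and I set that beside O9-C5 measuring 1.45 Å at the path's product end. Now the breaking bond. Here I pair a C5-Br2 distance of 1.96 Å in the path's first minimum with C5-Br2 measuring 2.51 Å at the saddle.

Both bonds share C5, so I check the geometry there. What angle do the three atoms make? I find an angle O9-C5-Br2 of 166° in the transition structure.

I turn to bond orders, and bond orders (Wiberg) and charges are those of GFN2-xTB. I read O9-C5 with a bond order of 0.29 in the transition state and C5-Br2 with a bond order of 0.48. O9 is bonded to C4 as well, so I ask about that bond too. The saddle point has C4-O9 with a bond order of 1.38.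

Which partner gives, and which receives? The substrate has given up charge at the saddle point, and the fluorobenzyl bromide has taken up charge at the transition state.

Now I need the energy, and the zero is the complex of the two partners, in gas-phase electronic energy, except where stated. A neural network potential named OrbMol v2 provided structures and energies. The calculation gives this step a barrier that comes to 16.7 kcal/mol. The path was followed from one initial conformer. The potential approximates ωB97M-V in def2-TZVPD.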